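Bonds to make, reading `CC(C)(C)[C:1]#[N+:6][CH2-:4].FC(F)(F)[C:2]#[CH:5]>>CC(C)(C)[C:1]1=[N:6][CH2:4][CH:5]=[C:2]1C(F)(F)F`: C1-C2 and C4-C5 are the two new ones. As drawn, from left to right, this step is a 1,3-dipolar cycloaddition of a nitrile ylide to an alkyne. In the ylide, C1 carries a tert-butyl group and a triple bond to N6, which bears the formal positive charge. N6 is also singly bonded to C4, a methylene end with the formal negative charge. In the alkyne, C2 and C5 are joined by a triple bond; C2 carries a trifluoromethyl group, and C5 is the terminal carbon with one hydrogen. The pairing as drawn joins the tert-butyl carbon C1 to the trifluoromethyl carbon C2, and the methylene carbon C4 to the terminal carbon C5. What is new in the product is a neutral five-membered ring closed through those two bonds, with C1-N6 now drawn double, C2-C5 drawn double, and no formal charge on N6 or C4. Barriers from the complex of the two partners, in electronic energy, in the gas phase, on geometries optimised at B3LYP-D3(BJ)/def2-SVP. Between B3LYP-D3(BJ)/def2-SVP and ωB97M-V/def2-TZVP this step's barrier moves by +1.2 kcal/mol: from 2.7 kcal/mol to 3.9 kcal/mol. Over 42 steps of the class, computed alike, that change has a median of +1.2 kcal/mol; its middle eight tenths run from +0.4 kcal/mol to +1.8 kcal/mol: this step lies inside that span. An estimate for a next step of the class computed alike: its barrier at B3LYP-D3(BJ)/def2-SVP and the class's median on top, 0.8 kcal/mol either way, for the barrier at ωB97M-V/def2-TZVP; eight of ten or more of the counted steps bear that out. If nothing is added, this step's barrier at B3LYP-D3(BJ)/def2-SVP is 1.2 kcal/mol off the one at ωB97M-V/def2-TZVP; adding the median gives 3.9 kcal/mol and leaves 0.0 kcal/mol: within the allowance. This step is one of the 42 steps counted.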